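`c1cccc(c1)CNc1n2c(ccc(c2)C)nc1-c1ncc[c:8](c1)[Cl:1].[c:4]1([O-:7])ccccc1`

C8-O7 has to form and C8-Cl1 has to break in the reaction `c1cccc(c1)CNc1n2c(ccc(c2)C)nc1-c1ncc[c:8](c1)[Cl:1].[c:4]1([O-:7])ccccc1>>c1ccc(CNc2c(nc3ccc(C)cn23)-c2c[c:8](ccn2)[O:7][c:4]2ccccc2)cc1.[Cl-:1]`. In kind, the step is an attack by an anionic nucleophile on a halogen-bearing aromatic carbon. The ring that bears the chlorine is six-membered and holds one nitrogen. C8 is a carbon of this ring: it carries Cl1, each of its two ring neighbours carries a hydrogen, and the ring nitrogen stands opposite it. The carbon next to that nitrogen bears a fused two-ring unit with a methyl group and a benzylamino group. O7 is the anionic oxygen of the phenoxide, bonded to C4 of its phenyl ring.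

What is open can be put as questions. How long are C8-O7 and C8-Cl1 at the saddle? How far has each bond changed there? Which partner gives electrons? How high is the barrier, and where does the step come to rest in energy?

The reactant side of the step has C8-Cl1 measuring 1.74 Å at the reactant end. The saddle point shows C8-O7 measuring 1.81 Å and C8-Cl1 at 1.80 Å at the saddle. The product side has C8-O7 at 1.37 Å in the path's last minimum.

For the extent of bonding, GFN2-xTB yielded both the charges and the Wiberg bond orders. The calculation gives a C8-O7 bond order of 0.48 at the transition state, beside a C8-Cl1 bond order of 0.87. The bond from O7 into the phenyl ring, drawn single on both sides, shows a C4-O7 bond order of 1.23.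

As for the electrons, the phenoxide has given up charge at the transition state, and the substrate has taken up charge at the transition state.

The energies remain. Here, the scale is gas-phase free energy (low modes treated after Grimme, at 298 K and 1 atm), from the two partners' complex, unless said otherwise. OrbMol v2 (a neural network potential) gave both energies and geometries. The step has to surmount a 22.9 kcal/mol barrier. Its balance is a -15.6 kcal/mol reaction energy between the path's two minima, with the products still together as one complex. The path started from a single initial conformer. The potential approximates ωB97M-V in def2-TZVPD. A fit to DFT on steps of this kind lowered the energy of the saddle point by three tenths of a kcal/mol.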